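Which bonds have to be made and broken when this molecule reacts: `C[Si](C)(C)C/[C:6]([CH:8]=[CH2:9])=[CH:2]/[CH:7]=[C:4]=O>>C[Si](C)(C)C[C:6]1=[CH:8][CH2:9][C:4](=O)[CH:7]=[CH:2]1`?

As drawn, from left to right, this step is a six-electron ring closure of a dienylketene to a cyclohexa-2,4-dienone. One bond has to be made, C4-C9, and the drawing breaks none. Start with the open chain of the reactant. C4 is the ketene carbon, doubly bonded to oxygen and to C7. C7 is joined by a single bond to C2, C2 by a double bond to C6, C6 by a single bond to C8, and C8 by a double bond to C9. C9 is the methylene end of a vinyl group, bearing two hydrogens. C6 carries that vinyl group and also a trimethylsilylmethyl group. C2, C7 and C8 each bear one hydrogen.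

Along the chain, C4-C7 drops to a single bond, C2-C6 drops to a single bond, and C8-C9 drops to a single bond. C7-C2 rises to a double bond, and C6-C8 rises to a double bond. The new bond closes a six-membered ring, in which C4 is a ketone carbon and C9 a ring methylene between C8 and C4.

Gas phase, electronic energies, barriers from the reactant at its lowest located minimum; the geometries come from B3LYP-D3(BJ)/def2-SVP. The barrier of this step: 12.7 kcal/mol at B3LYP/def2-SVP; 11.4 kcal/mol at B3LYP-D3(BJ)/def2-SVP; the move, -1.3 kcal/mol. In its class, 115 steps computed alike, the same change comes to -2.0 kcal/mol in the median and to between -3.6 kcal/mol and -1.0 kcal/mol in eight of ten: this step lies inside that span. The barrier at B3LYP-D3(BJ)/def2-SVP of a next step computed alike is estimated by its barrier at B3LYP/def2-SVP with the class's median added, give or take 1.6 kcal/mol: it held in eight of ten or more of these steps. With nothing added this step's barriers at B3LYP/def2-SVP and at B3LYP-D3(BJ)/def2-SVP lie 1.3 kcal/mol apart; adding the median gives 10.7 kcal/mol and leaves 0.7 kcal/mol: within the allowance. This step belongs to the 115 steps counted.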